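`CC(=O)N[CH2:4][CH2:9][Se@@:6](C)=[O:8]>>CC(=O)N[CH:4]=[CH2:9].C[Se:6][OH:8]`

`C[Se@@:6](=[O:8])[CH2:9][CH2:4]c1ccc(Br)cc1>>C[Se:6][OH:8].Brc1ccc([CH:4]=[CH2:9])cc1`

The pair shown is made of two reactions of a single class: each time, from left to right as drawn, a selenoxide syn elimination.

The acetamido member and the 4-bromophenyl member share one reacting core. Each left-hand side is a single molecule in which Se6 bears a methyl group, O8 and the methylene carbon C9, while C9 is joined to C4, the carbon that carries H4. Each right-hand side holds two separate molecules. One is an alkene made up of C4 and C9 with the group on C4. The other is a small selenium compound, identical for both members, in which O8 bears the former H4 and joins Se6 to its hydrogen. For both reactions, H4-O8 is the new bond and C4-C9 rises to a double bond, whereas H4-C4 and C9-Se6 break and Se6-O8 drops to a single bond. The one group that is changed is the group on C4. In the acetamido member it is bound to C4 through its nitrogen atom, and in the 4-bromophenyl member through a ring carbon, with the bromine atom on the ring carbon opposite. On both sides of each reaction this group stands directly on C4, an atom whose bonds change, and next to C9, with C9 between it and Se6 on the left-hand side.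

Lower means more negative or less positive, and a lower member is named only where the two differ by more than 1.0 kcal/mol; the four reaction energies are electronic energies, computed at B3LYP-D3(BJ)/def2-SVP; the structures of reactants and products were optimised once, in the gas phase, and both media use them; for both members the reaction energy is taken between the separate, relaxed molecules of the two sides, right-hand side less left-hand side.

The reaction energies in the gas phase are 0.1 kcal/mol (the acetamido member) and 1.6 kcal/mol (the 4-bromophenyl member); the two differ by 1.5 kcal/mol, with the acetamido member the lower.

The acetamido member's reaction energy in a conductor-like polarizable continuum model of acetonitrile amounts to 0.4 kcal/mol, the 4-bromophenyl member's to 3.1 kcal/mol; the two differ by 2.7 kcal/mol, with the acetamido member the lower.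

The 4-bromophenyl member's reaction energy less the acetamido member's equals the energy of an exchange on paper, in which the 4-bromophenyl member's reaction runs forwards and the acetamido member's backwards.

From the gas phase to the conductor-like model of acetonitrile, +0.3 kcal/mol is the shift of the acetamido member's reaction energy and +1.5 kcal/mol that of the 4-bromophenyl member's; the difference between the two changes by 1.2 kcal/mol, from +1.5 kcal/mol to +2.7 kcal/mol.

From 71 reactions of this class 67 pairs were formed and counted: 1.1 kcal/mol is the median size of a difference's change, 1.1 kcal/mol that of a reaction energy's shift; in eight pairs out of ten the change is 1.7 kcal/mol or less; ranking is possible in the gas phase for 49 pairs: in the conductor-like model of acetonitrile the ranking comes out the same in 40, opposite in none, too close to call in 9; the pairs counted for the class include this pair.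

Given a further pair from this class, estimate the difference in the conductor-like model of acetonitrile by the one in the gas phase; eight times out of ten the two lie within 1.7 kcal/mol; the ranking is kept in 40 of 49 ranked pairs; single reaction energies are shifted no more than differences in this class: 1.1 kcal/mol against 1.1 kcal/mol in the median; whether the continuum model is right in itself, these counts do not say.

This pair's own difference changes by 1.2 kcal/mol between the two settings, within the rule's 1.7 kcal/mol; in the gas phase as in the conductor-like model of acetonitrile, the lower reaction energy belongs to the acetamido member.

How often such an estimate holds was counted on some computed cases of the class; for further cases it may hold less often.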